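`C=[C:7]([CH3:5])[CH:1](C)[N:2]=O`

The bonds at stake are C5-N2, to be made, C5-C7 and C1-N2, to be broken, and C1-C7, in the reaction `C=[C:7]([CH3:5])[CH:1](C)[N:2]=O>>C=[C:7]=[CH:1]C.O=[N:2][CH3:5]`. Sorted by what happens to the bonds, this step stands with steps that start from one molecule, from two public data sets, recomputed alike, in which likewise a carbon-nitrogen bond forms, a carbon-carbon bond breaks, a carbon-nitrogen bond breaks and a carbon-carbon single bond becomes a double bond. For the class it counts which bonds change and which of them share an atom, nothing else in the molecule; no member has more than 10 non-hydrogen atoms. The reactant is an open-chain alkene bearing a nitroso group. C7 is an alkene carbon: it carries a terminal methylene by a double bond, the methyl carbon C5 and C1. C1 is a saturated carbon with one hydrogen, a methyl group, C7 and N2. N2 is the nitrogen of the nitroso group, joined to C1 by a single bond and to its oxygen by a double bond. The methyl carbon C5 passes from C7 to N2: C5-C7 breaks and C5-N2 forms. C1-N2 breaks, and C1-C7 rises to a double bond. At the saddle point C1, N2, C5 and C7 form a ring of four atoms. One molecule gives two: an allene, in which C7 stands between two double bonds and carries no hydrogen and C1 bears one hydrogen and a methyl group, and nitrosomethane, in which N2 bears the methyl carbon C5 and its oxygen. Counted from the minimum at the reactant end of the path: electronic energies, gas phase, geometries from B3LYP-D3(BJ)/def2-SVP throughout. This step's barrier is 78.0 kcal/mol at B3LYP/def2-SVP and 78.2 kcal/mol at B3LYP-D3(BJ)/def2-SVP: it moves by +0.2 kcal/mol. Its class, 419 steps computed alike, has a median of -0.5 kcal/mol for that change, with eight of ten from -1.5 kcal/mol to +0.1 kcal/mol: this step lies over the upper end of that span. A small median move, -0.5 kcal/mol: the allowance is what to mind; take the barrier at B3LYP/def2-SVP of a next step computed alike and add the median of its class; the barrier at B3LYP-D3(BJ)/def2-SVP should lie within 1.0 kcal/mol of that: eight of ten or more of the counted steps lay inside. If nothing is added, this step's barrier at B3LYP/def2-SVP is 0.2 kcal/mol off the one at B3LYP-D3(BJ)/def2-SVP; once the median is added the distance is 0.7 kcal/mol (the sum: 77.5 kcal/mol): within the allowance; on this step the median added makes the miss larger, not smaller; that allowance is the span's longer side from the median: a step can lie beyond the end nearer the median and within the allowance. This step is itself among the 419 steps counted.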